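`O=[C:7]=[CH:3]Cl.CC(C)(C)C[CH:9]=[O:4]>>CC(C)(C)C[C@H:9]1[C@H:3](Cl)[C:7](=O)[O:4]1`

`O=[C:7]=[CH:3]F.CC(C)(C)C[CH:9]=[O:4]>>CC(C)(C)C[C@H:9]1[C@H:3](F)[C:7](=O)[O:4]1`

The two reactions drawn here belong to one class: read from left to right, each is a [2+2] cycloaddition of a ketene with a carbonyl compound to a beta-lactone.

The chloro member and the fluoro member use the same aldehyde. Its carbonyl carbon C9 is double-bonded to O4 and carries one hydrogen and a methylene group, and that methylene group carries a tert-butyl group. The other molecule is a ketene, with C7 in the middle, double-bonded to its own oxygen and to C3. The changes at the labelled atoms are the same in both members. The new bonds are C3-C9, which joins ketene carbon to aldehyde carbon, and C7-O4, which joins ketene carbon to aldehyde oxygen. C3-C7 drops to a single bond and C9-O4 drops to a single bond. The one group that differs stands on C3, beside a hydrogen: a chlorine atom in the chloro member, a fluorine atom in the fluoro member. This halogen sits directly on C3, an atom that gains a bond, and next to C7, which gains one too. Each product is a beta-lactone, a four-membered ring of three carbons and one oxygen. Going round the ring from O4 comes C7, now the lactone carbonyl carbon, then C3 with its halogen and hydrogen, then C9 with its hydrogen and the neopentyl side chain.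

No structure is optimised anew in the solvent model: the geometries are the gas-phase ones; which barrier is the lower is said only for gaps over 1.0 kcal/mol; for either member a barrier is the height above the separated molecules; electronic energy and the level B3LYP-D3(BJ)/def2-SVP apply to every barrier here.

The barriers in the gas phase are 10.8 kcal/mol for the chloro member and 6.3 kcal/mol for the fluoro member: the two lie 4.5 kcal/mol apart, and the fluoro member has the lower barrier.

The chloro member comes to a barrier of 10.1 kcal/mol in a conductor-like polarizable continuum model of toluene, the fluoro member to one of 6.1 kcal/mol; between the two lies a gap of 4.0 kcal/mol, the fluoro member being the lower.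

From the gas phase to the conductor-like model of toluene the chloro member's barrier moves by -0.7 kcal/mol and the fluoro member's by -0.2 kcal/mol; the gap between the two, counted as the fluoro member's barrier less the chloro member's, changes from -4.5 kcal/mol to -4.0 kcal/mol, by 0.5 kcal/mol.

Among 458 counted pairs that 356 reactions of the class form, a gap moves by 0.3 kcal/mol in the median where a barrier moves by 0.5 kcal/mol (sizes alone), and by 0.7 kcal/mol or less in eight pairs of ten; the order that is called in the gas phase, in 335 pairs, stands in the conductor-like model of toluene in 318, is turned round in none and is too close to call in 17; the count takes in this pair too.

When a further pair of the class is taken up, the gap in the conductor-like model of toluene is usually found within 0.7 kcal/mol of the gap in the gas phase; the barriers themselves move somewhat further: 0.5 kcal/mol in the median against 0.3 kcal/mol, less than twice as far; how true the continuum model is lies outside these numbers.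

Worked on this pair: a move of 0.5 kcal/mol, within the allowance of 0.7 kcal/mol; the fluoro member has the lower barrier in the gas phase and in the conductor-like model of toluene alike: the order holds.

How often such an estimate holds was counted on some computed cases of the class; for further cases it may hold less often.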